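In `CC(=O)[C:3]#[N+:6][O-:1].C[CH:8]=[CH2:7]>>CC(=O)[C:3]1=[N:6][O:1][CH2:7][C@H:8]1C`, C3 of the nitrile oxide carries an acetyl group through its carbonyl carbon and is drawn with a triple bond to N6. N6 bears a formal positive charge, and O1, bonded to N6 alone, bears a formal negative charge. The other reactant, propene, has a methyl group on C8 and two hydrogens on C7, so its double bond has a substituted end and a methylene end. The nitrile oxide thus brings a chain of three atoms, C3, N6 and O1, whose two ends are C3 and O1, and propene brings the two atoms C7 and C8. Three atoms and two atoms make a five-membered ring in the product, and that ring contains C3, N6, O1, C7 and C8. Going round it, C3 is bonded to C8 and O1 is bonded to C7, so the carbon with the methyl group stands next to the carbon with the acetyl group, and the methylene end is attached to oxygen. The acetyl group stays on C3 and the methyl group stays on C8, and neither takes part in the bonds that change. C8 ends up with four different substituents, the methyl group, a hydrogen, C3 and C7, and the product is drawn with one configuration at that centre. At the transition state the reacting atoms form a ring of five atoms. How high is the barrier to reach it?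

Each number in a solvent rests on single points at the gas-phase geometries, in electronic energy at B3LYP-D3(BJ)/def2-SVP, and is set against the gas phase; the barrier is counted from the complex of the two partners; up to 0.5 kcal/mol counts as about the same. The calculation gives the step a barrier of 12.9 kcal/mol in the gas phase. In the conductor-like model acetonitrile leaves the barrier unchanged to the tenth of a kcal/mol and toluene leaves it unchanged to the tenth of a kcal/mol: both count as about the same as in the gas phase. In SMD acetonitrile raises the barrier by 0.3 kcal/mol and toluene raises it by 0.4 kcal/mol: both count as about the same as in the gas phase. For each solvent the two continuum models, the conductor-like one and SMD, give barriers within 0.5 kcal/mol of each other. Charges are IAO charges. The labelled atoms are C3, N6 and O1 of the nitrile oxide and C7 and C8 of propene; at them C3-C8 and O1-C7 form, C3-N6 drops to a double bond and C8-C7 drops to a single bond, while N6-O1 is drawn single on both sides. At the transition state the labelled atoms bear 0.24 e less charge, signs aside, than at the reactant end of the path. In every 100 steps computed alike whose labelled atoms bear over 0.10 e less charge, signs aside, at the transition state, acetonitrile in the conductor-like model lowers the barrier in 31, raises it in 34 and leaves it about the same in 35: this step belongs to the 35 with about the same barrier; in SMD acetonitrile leaves this step's barrier about the same.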